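What would you think on seeing a four-carbon diene beside a two-atom nitrogen-oxygen partner? The forecaster thought of a ring closure in which the small molecule adds across the ends of the diene. Here are the structures, so you can follow along: `c1csc(/[CH:1]=[CH:4]/[CH:9]=[CH2:7])c1.C[N:3]=[O:2]>>C[N:3]1[CH2:7][CH:9]=[CH:4][C@H:1](c2cccs2)[O:2]1`. To fix the names, partner A is `[CH2:7]=[CH:9]/[CH:4]=[CH:1]/c1cccs1`, which bears C1, C4, C7 and C9, and partner B is `C[N:3]=[O:2]`, which bears O2 and N3. Read off the drawing what must happen. C7-N3 forms and C1-O2 forms, and the product holds a six-membered ring. The thienyl ring sits on C1, while C7 is a plain methylene end.

How did the reasoning go from there? The forecaster reasoned that the nitrogen end would be the reactive end of the small molecule and that the open end of the diene would be easy to reach. It reasoned that any charge or radical character arising next to the thienyl ring could spread into that ring, so that this carbon would not need to come close to oxygen at the top of the climb. One new bond was therefore expected to be distinctly tighter than the other at the saddle point. On the energy, the forecaster argued that the electronic cost should be small and that bringing two molecules together would add an entropic penalty on top. The forecaster judged that the ring closure should be exergonic and the new bonds still long, so it expected the top of the climb to come early.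

Now to the calculation, and geometry comes before energy. The reacting atoms form a ring of six atoms at the saddle point, in the endo arrangement. How close has nitrogen come? The optimised structure has C7-N3 measuring 1.97 Å at the transition state. The forecast of 2.05 Å for C7-N3 is 0.08 Å longer than the calculated value and counts as a hit. And the oxygen end? There you find C1-O2 measuring 2.64 Å. On this second distance, the forecast of 2.45 Å for C1-O2 is 0.19 Å shorter than the calculated value.

Lengths are one way to look at it; bond orders are another. A word on definitions: the bond orders are of Wiberg's kind, in the IAO basis and the charges are IAO charges, at B3LYP-D3(BJ)/def2-SVP. By that count, C7-N3 has covered 43% of the way to its product bond order at the transition state, and C1-O2 has covered 12% of the way to its product bond order. You can also ask which bond moves in the vibration that carries the system over the top: of the stretching of the two forming bonds in the imaginary mode, C7-N3 makes up 98%. Putting both bonds on one scale, on average the two forming bonds stand at 27% of their change in bond order at the transition state. Where does that place the saddle point along the path? The blind forecast that the transition state would be early holds: the saddle point is early.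

That leaves the height of the climb. You need the convention before any energy is named: barriers are counted from the separated molecules; unless something else is named they are given in free energy (harmonic, 1 atm), in the gas phase, at PBE0-D3(BJ)/def2-TZVP//B3LYP-D3(BJ)/def2-SVP. For the whole change from one side to the other, the computed value is a reaction energy of -13.3 kcal/mol in free energy (harmonic, 1 atm) between the separate, relaxed molecules of the two sides at PBE0-D3(BJ)/def2-TZVP//B3LYP-D3(BJ)/def2-SVP in the gas phase. How high is the top? The calculation finds a 20.5 kcal/mol barrier in free energy (harmonic, 1 atm) above the separated molecules at PBE0-D3(BJ)/def2-TZVP//B3LYP-D3(BJ)/def2-SVP in the gas phase. The blind forecast of 22.0 kcal/mol for the barrier in free energy (harmonic, 1 atm) above the separated molecules at PBE0-D3(BJ)/def2-TZVP//B3LYP-D3(BJ)/def2-SVP in the gas phase lies 1.5 kcal/mol over the calculated value and counts as a hit.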